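Bonds to make and break, read off `FC(F)(F)[CH:8]=[CH2:4].C1CC1[C:2](=[O:6])[O:3][OH:5]>>FC(F)(F)[C@@H:8]1[CH2:4][O:5]1.C1CC1[C:2]([OH:6])=[O:3]`: C4-O5 forms, C8-O5 forms, H5-O6 forms, O5-H5 breaks, O5-O3 breaks. The step drawn here, read from left to right, is an epoxidation of an alkene by a peracid (the Prilezhaev reaction). O5 ends up bonded to both C4 and C8, and H5 moves from O5 over to O6. The product `FC(F)(F)[C@@H:8]1[CH2:4][O:5]1` has a three-membered ring. The trifluoromethyl group stands on C8. Around these changes, C4-C8 drops to a single bond, C2-O6 drops to a single bond, and O3-C2 gains double-bond character, which gives the acid `O=C(O)C1CC1`.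

How high is the saddle point that carries all this? And if one saddle point can be quoted as several numbers, what does each of them count, and how far apart do they lie?

To pin down one number: what follows is electronic energy at ωB97M-V/def2-TZVP on geometries from B3LYP-D3(BJ)/def2-SVP in the gas phase, with each barrier counted from the separated molecules, wherever nothing else is named. On that footing the step has a barrier of 30.8 kcal/mol above the separated molecules, in electronic energy at ωB97M-V/def2-TZVP//B3LYP-D3(BJ)/def2-SVP in the gas phase.

Next, a walk through the kinds of energy, starting from the bare electronic value. With zero-point energy in, the step has a barrier of 30.1 kcal/mol above the separated molecules, in electronic energy with zero-point energy at ωB97M-V/def2-TZVP//B3LYP-D3(BJ)/def2-SVP in the gas phase. Going from electronic energy to electronic energy with zero-point energy at B3LYP-D3(BJ)/def2-SVP in the gas phase moves the barrier, counted from the separated molecules, by 0.7 kcal/mol: the two values count as about the same.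

The enthalpy of activation is the difference in enthalpy between the saddle point and the separated molecules. For this step that quantity is a barrier of 30.0 kcal/mol above the separated molecules, in enthalpy at ωB97M-V/def2-TZVP//B3LYP-D3(BJ)/def2-SVP in the gas phase. Going from electronic energy to enthalpy at B3LYP-D3(BJ)/def2-SVP in the gas phase moves the barrier, counted from the separated molecules, by 0.8 kcal/mol: the two values count as about the same.

Free energy comes next, in its harmonic form, where the step has a barrier of 41.6 kcal/mol above the separated molecules, in free energy (harmonic, 1 atm) at ωB97M-V/def2-TZVP//B3LYP-D3(BJ)/def2-SVP in the gas phase. Going from electronic energy to free energy (harmonic, 1 atm) at B3LYP-D3(BJ)/def2-SVP in the gas phase raises the barrier, counted from the separated molecules, by 10.8 kcal/mol. Treating the low modes after Grimme gives a barrier of 43.1 kcal/mol above the separated molecules, in free energy (low modes after Grimme, 1 atm) at ωB97M-V/def2-TZVP//B3LYP-D3(BJ)/def2-SVP in the gas phase. Going from electronic energy to free energy (low modes after Grimme, 1 atm) at B3LYP-D3(BJ)/def2-SVP in the gas phase raises the barrier, counted from the separated molecules, by 12.3 kcal/mol.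

Then the standard state. The harmonic treatment, with the standard state switched, gives a barrier of 39.7 kcal/mol above the separated molecules, in free energy (harmonic, 1 M) at ωB97M-V/def2-TZVP//B3LYP-D3(BJ)/def2-SVP in the gas phase. The Grimme treatment, switched the same way, gives a barrier of 41.2 kcal/mol above the separated molecules, in free energy (low modes after Grimme, 1 M) at ωB97M-V/def2-TZVP//B3LYP-D3(BJ)/def2-SVP in the gas phase.

Now back to bare electronic energy, with the structures held still and only the level of theory varied. Keeping the structures of the saddle point and of the minima on both sides as B3LYP-D3(BJ)/def2-SVP gave them, the barrier in electronic energy above the separated molecules in the gas phase is 18.5 kcal/mol at B3LYP-D3(BJ)/def2-SVP, 28.6 kcal/mol at ωB97X-D/def2-SVP, 30.8 kcal/mol at ωB97X-D/def2-TZVP and 30.8 kcal/mol at ωB97M-V/def2-TZVP. Set against the geometry's own level, from B3LYP-D3(BJ)/def2-SVP to ωB97X-D/def2-SVP//B3LYP-D3(BJ)/def2-SVP the barrier, counted from the separated molecules, rises by 10.1 kcal/mol; both barriers are in electronic energy in the gas phase. With the other basis set, from B3LYP-D3(BJ)/def2-SVP to ωB97X-D/def2-TZVP//B3LYP-D3(BJ)/def2-SVP the barrier, counted from the separated molecules, rises by 12.3 kcal/mol; both barriers are in electronic energy in the gas phase.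

What remains is where the step leads. The step ends with a reaction energy of -53.4 kcal/mol between the minima at the two ends of the path, in electronic energy at B3LYP-D3(BJ)/def2-SVP in the gas phase. It also has a reaction energy of -53.2 kcal/mol between the minima at the two ends of the path, in electronic energy at ωB97M-V/def2-TZVP//B3LYP-D3(BJ)/def2-SVP in the gas phase.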